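`C[C:1](C)([CH:8]=O)[CH2:5]O`

Two methyl groups, a formyl group and a hydroxymethyl group sit on C1, a carbon that bears no hydrogen, in the reaction `C[C:1](C)([CH:8]=O)[CH2:5]O>>C[C:1](C)=[CH:5]O.O=[CH2:8]`. In this step a carbon-hydrogen bond forms, a carbon-carbon bond breaks, a carbon-hydrogen bond breaks and a carbon-carbon single bond becomes a double bond; the steps of its class, steps that start from one molecule, taken from two public data sets and computed anew, all share this pattern of bonds between the same elements. For the class it counts which bonds change and which of them share an atom, nothing else in the molecule; no member has more than 10 non-hydrogen atoms. The reactant `C[C:1](C)([CH:8]=O)[CH2:5]O` is a single molecule that holds an aldehyde and a primary alcohol, joined through C1. C8 is the aldehyde carbon: it carries one hydrogen and a double bond to oxygen, and its remaining bond goes to C1. C5 is the alcohol carbon: it carries the hydroxyl oxygen, two hydrogens, one of them H5, and a single bond to C1. C5 and C8 are both attached to C1 and have no bond to each other. H5 passes from C5 to C8: C5-H5 breaks and C8-H5 forms. C1-C8 breaks and C1-C5 rises to a double bond. At the saddle point the reacting atoms C1, C5, H5 and C8 form a ring of four atoms. The step ends in two molecules. One is the enol `C[C:1](C)=[CH:5]O`, whose new double bond joins C1 to C5, with C5 bearing the hydroxyl group and one hydrogen. The other is formaldehyde `[CH2:8]=O`, in which C8 now bears the former H5 beside its original hydrogen. Electronic energies in the gas phase, barriers from the minimum at the reactant end of the path; both levels on geometries from B3LYP-D3(BJ)/def2-SVP. Between M06-2X/def2-TZVP and ωB97M-V/def2-TZVP this step's barrier moves by +0.1 kcal/mol: from 69.6 kcal/mol to 69.7 kcal/mol. For that change the class's median is +0.2 kcal/mol over 309 steps computed alike; eight of ten lie between -1.6 kcal/mol and +1.3 kcal/mol; this step lies inside that span. In the median the class hardly moves, by +0.2 kcal/mol: what matters is the allowance; the barrier at ωB97M-V/def2-TZVP of a next step computed alike is estimated by its barrier at M06-2X/def2-TZVP with the class's median added, give or take 1.8 kcal/mol: it held in eight of ten or more of these steps. 0.1 kcal/mol is this step's miss with nothing added, 0.1 kcal/mol its miss with the median added (69.6 kcal/mol gives 69.8 kcal/mol, against 69.7 kcal/mol at ωB97M-V/def2-TZVP); the second is within the allowance. The 309 steps counted include this step.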